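Which bonds have to be made and broken in `O=C1CC[N+:8](=[CH2:1])[N-:9]1.C[C:6](C=O)=[CH2:7]>>C[C@:6]1(C=O)[CH2:1][N:8]2CCC(=O)[N:9]2[CH2:7]1`? Two bonds form, C1-C6 and N9-C7. C1-N8 drops to a single bond, and C6-C7 drops to a single bond. As drawn, N8 bears the positive formal charge and N9 the negative one, and these two nitrogens are bonded to each other inside the five-membered ring of the first reactant. C1 is the methylene end on N8, C7 is the methylene end on C6, and C6 also carries the methyl and formyl groups. In the product C1 is joined to C6 and N9 to C7, so a new five-membered ring closes through C1, C6, C7, N9 and N8. The step drawn here, read from left to right, is a 1,3-dipolar cycloaddition of an azomethine imine to an alkene.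

What has to be known about the geometry? The saddle point, exo and with the formyl group s-trans to the reacting C6-C7 double bond, and the minima on both sides were optimised at B3LYP-D3(BJ)/def2-SVP in gas phase, and every other level is a single point on those geometries. Two questions stay open. How far does the barrier differ from level to level, and how far does the reaction energy? One convention comes before any energy: the level is B3LYP-D3(BJ)/def2-SVP in the gas phase, the energies are given in electronic energy and a barrier is counted from the separated molecules, unless something else is named.

What does each single point do to the barrier? Take the one that keeps the basis set: in electronic energy in the gas phase, the change from B3LYP-D3(BJ)/def2-SVP to B3LYP/def2-SVP//B3LYP-D3(BJ)/def2-SVP raises the barrier, counted from the separated molecules, by 9.2 kcal/mol. Then comes B3LYP-D3(BJ)/def2-TZVP: in electronic energy in the gas phase, the change from B3LYP-D3(BJ)/def2-SVP to B3LYP-D3(BJ)/def2-TZVP//B3LYP-D3(BJ)/def2-SVP raises the barrier, counted from the separated molecules, by 4.9 kcal/mol. Three levels remain, and they share one functional. For M06-2X/6-31G(d), in electronic energy in the gas phase, the change from B3LYP-D3(BJ)/def2-SVP to M06-2X/6-31G(d)//B3LYP-D3(BJ)/def2-SVP moves the barrier, counted from the separated molecules, by 0.8 kcal/mol: the two values count as about the same. For M06-2X/6-311+G(d,p), in electronic energy in the gas phase, the change from B3LYP-D3(BJ)/def2-SVP to M06-2X/6-311+G(d,p)//B3LYP-D3(BJ)/def2-SVP raises the barrier, counted from the separated molecules, by 2.2 kcal/mol. For M06-2X/def2-TZVP, in electronic energy in the gas phase, the change from B3LYP-D3(BJ)/def2-SVP to M06-2X/def2-TZVP//B3LYP-D3(BJ)/def2-SVP raises the barrier, counted from the separated molecules, by 5.1 kcal/mol.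

A shift still leaves open what the barrier itself is, so the values come next, in the same order. The starting reference is a barrier of 4.8 kcal/mol above the separated molecules, in electronic energy at B3LYP-D3(BJ)/def2-SVP in the gas phase. The first single point delivers a barrier of 14.0 kcal/mol above the separated molecules, in electronic energy at B3LYP/def2-SVP//B3LYP-D3(BJ)/def2-SVP in the gas phase. The second brings a barrier of 9.7 kcal/mol above the separated molecules, in electronic energy at B3LYP-D3(BJ)/def2-TZVP//B3LYP-D3(BJ)/def2-SVP in the gas phase. Third in line comes a barrier of 5.6 kcal/mol above the separated molecules, in electronic energy at M06-2X/6-31G(d)//B3LYP-D3(BJ)/def2-SVP in the gas phase. The fourth yields a barrier of 7.0 kcal/mol above the separated molecules, in electronic energy at M06-2X/6-311+G(d,p)//B3LYP-D3(BJ)/def2-SVP in the gas phase. The calculation closes the series with a barrier of 9.9 kcal/mol above the separated molecules, in electronic energy at M06-2X/def2-TZVP//B3LYP-D3(BJ)/def2-SVP in the gas phase.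

What remains is the second open question, the energy between the two ends of the step. The geometry's own level has a -37.9 kcal/mol reaction energy between the separate, relaxed molecules of the two sides, in electronic energy at B3LYP-D3(BJ)/def2-SVP in the gas phase. The first single point returns a -28.9 kcal/mol reaction energy between the separate, relaxed molecules of the two sides, in electronic energy at B3LYP/def2-SVP//B3LYP-D3(BJ)/def2-SVP in the gas phase. The second has a -28.4 kcal/mol reaction energy between the separate, relaxed molecules of the two sides, in electronic energy at B3LYP-D3(BJ)/def2-TZVP//B3LYP-D3(BJ)/def2-SVP in the gas phase. Third comes a -44.2 kcal/mol reaction energy between the separate, relaxed molecules of the two sides, in electronic energy at M06-2X/6-31G(d)//B3LYP-D3(BJ)/def2-SVP in the gas phase. The fourth brings a -40.5 kcal/mol reaction energy between the separate, relaxed molecules of the two sides, in electronic energy at M06-2X/6-311+G(d,p)//B3LYP-D3(BJ)/def2-SVP in the gas phase. The series ends with a -37.2 kcal/mol reaction energy between the separate, relaxed molecules of the two sides, in electronic energy at M06-2X/def2-TZVP//B3LYP-D3(BJ)/def2-SVP in the gas phase.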